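`C/[N:3]=[C:7](\C)[O:4][c:1]1ccc(C=O)cc1>>C[N:3]([C:7](C)=[O:4])[c:1]1ccc(C=O)cc1`

`C/[N:3]=[C:7](\C)[O:4][c:1]1ccccc1>>C[N:3]([C:7](C)=[O:4])[c:1]1ccccc1`

Each of the two reactions drawn here, read from left to right, is a Chapman rearrangement.

One group tells the two structures apart: the formyl member has a formyl group on the benzene ring, and the hydrogen member has a plain hydrogen in that spot. That spot is the ring carbon para to C1, three ring bonds away from it. Worth noting for later: the group stands on neither an atom that gains or loses a bond nor a neighbour of one. Each reactant is an imidate. C7 carries a methyl group, a double bond to N3 and a single bond to O4; N3 carries its own methyl group; O4 links C7 to the ring at C1. The bond changes are common to both members. C1-N3 forms and C1-O4 breaks, so the ring passes from oxygen to nitrogen. O4-C7 rises to a double bond, and C7-N3 drops to a single bond. Each product is a tertiary amide: N3 bears the methyl group, the ring and the acetyl unit, with C7 as its carbonyl carbon. The formyl member's product still has its formyl group para to C1, and the hydrogen member's product has hydrogen there.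

The geometries come from B3LYP-D3(BJ)/def2-SVP for both kinds of energy, the harmonic frequencies from the same level; which barrier is the lower is said only for gaps over 1.0 kcal/mol; the level and the medium stay the same throughout: B3LYP-D3(BJ)/def2-SVP, in the gas phase; either member's barrier starts from the reactant at its lowest located minimum; zero-point-corrected means that the zero-point energy of the harmonic vibrations is added to the electronic energy.

The formyl member's barrier stands at 36.2 kcal/mol and the hydrogen member's at 40.8 kcal/mol in electronic energy; the formyl member's is the lower by 4.6 kcal/mol.

In the zero-point-corrected energy, the formyl member has a barrier of 34.9 kcal/mol and the hydrogen member one of 39.2 kcal/mol: the formyl member has the lower one, by 4.3 kcal/mol.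

The formyl member's barrier moves by -1.3 kcal/mol from electronic energy to the zero-point-corrected energy, the hydrogen member's by -1.6 kcal/mol: the gap (the hydrogen member's barrier less the formyl member's) goes from +4.6 kcal/mol to +4.3 kcal/mol and so moves by 0.3 kcal/mol.

Among 178 counted pairs that 132 reactions of the class form, the same change of the kind of energy moves a barrier by 1.6 kcal/mol in the median and a pair's gap by 0.2 kcal/mol, sizes without sign; eight of ten gaps move by 0.3 kcal/mol or less; the order that is called in electronic energy, in 99 pairs, stands in the zero-point-corrected energy in 86, is turned round in none and is too close to call in 13; this pair is one of those counted.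

For a further pair of this class, the estimate of the gap in the zero-point-corrected energy is the gap in electronic energy, to within 0.3 kcal/mol in eight cases of ten; the barriers themselves move at least twice as far: 1.6 kcal/mol in the median against 0.2 kcal/mol; none of these numbers says how accurate the harmonic treatment is.

This pair's own move of the gap, 0.3 kcal/mol, lies within the 0.3 kcal/mol of eight in ten; the pair's order holds: the formyl member has the lower barrier in electronic energy and in the zero-point-corrected energy.

How often such an estimate holds was counted on some computed cases of the class; for further cases it may hold less often.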